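`[N-:7]=[N+:2]=[O:3].C[C:8](C)=[CH:9]C=O>>C[C:8]1(C)[O:3][N:2]=[N:7][C@H:9]1C=O`

`[N-:7]=[N+:2]=[O:3].CC(=O)OC[CH:9]=[C:8](C)C>>CC(=O)OC[C@H:9]1[N:7]=[N:2][O:3][C:8]1(C)C`

As drawn, from left to right, either reaction is a 1,3-dipolar cycloaddition of nitrous oxide to an alkene.

Both reactions share the same dipole and the same substitution at one alkene carbon. Nitrous oxide is a chain of three atoms, drawn with N2 between O3 and N7, a positive charge on N2 and a negative charge on N7. In each alkene the double bond runs from C8, which carries two methyl groups, to C9, which carries one hydrogen. Two bonds form in each reaction: O3-C8 and N7-C9. Neither reaction breaks a bond as drawn; C8-C9 drops to a single bond, and O3-N2 drops to a single bond. The one group that is changed sits on C9, an atom that gains a bond. In the formyl member the alkene is an unsaturated aldehyde, and C9 is bonded to the carbonyl carbon of the formyl group. In the acetoxymethyl member the alkene is an acetate ester, and C9 is bonded to a methylene carbon, whose oxygen leads on to the acetyl group. Each product contains a ring of five atoms, in the sequence O3, N2, N7, C9, C8, with a double bond drawn between the two nitrogens. C9 is a stereocentre in each product, and the changed group stays on it.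

For either member a barrier is the height above the separated molecules; each structure is the one optimised at B3LYP-D3(BJ)/def2-SVP, whatever the level of its energy; gaps of 1.0 kcal/mol or less are left uncalled; electronic energy and the gas phase hold for every barrier here.

At M06-2X/def2-TZVP the barrier is 31.2 kcal/mol for the formyl member and 32.3 kcal/mol for the acetoxymethyl member; the gap is 1.1 kcal/mol, and the lower barrier is the formyl member's.

For the formyl member the barrier at ωB97M-V/def2-TZVP is 28.4 kcal/mol, for the acetoxymethyl member it is 29.2 kcal/mol: the two lie 0.8 kcal/mol apart, too close to call.

The change from M06-2X/def2-TZVP to ωB97M-V/def2-TZVP moves the formyl member's barrier by -2.8 kcal/mol and the acetoxymethyl member's by -3.1 kcal/mol; taken as the acetoxymethyl member's barrier less the formyl member's, the gap is +1.1 kcal/mol at M06-2X/def2-TZVP and +0.8 kcal/mol at ωB97M-V/def2-TZVP, a move of 0.3 kcal/mol.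

With 107 pairs of 124 reactions of this class counted, a barrier's move has a median size of 3.0 kcal/mol, a gap's move one of 0.2 kcal/mol, and eight of ten gaps move by no more than 0.3 kcal/mol; of the 56 pairs whose gap is called at M06-2X/def2-TZVP, the order is kept at ωB97M-V/def2-TZVP by 52, turned round by none and too close to call for 4; this pair is among those counted.

As for a further pair of this class, the gap at M06-2X/def2-TZVP stands for the gap at ωB97M-V/def2-TZVP, give or take 0.3 kcal/mol in eight cases of ten; a barrier by itself moves by 3.0 kcal/mol in the median, at least twice as far as a gap (0.2 kcal/mol); these numbers leave aside how near either level comes to the truth.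

For this pair the gap's move is 0.3 kcal/mol: within the 0.3 kcal/mol of eight in ten; the pair's order, called at M06-2X/def2-TZVP, comes too close to call at ωB97M-V/def2-TZVP.

How often such an estimate holds was counted on some computed cases of the class; for further cases it may hold less often.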